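`CC(C)C[C:6]#[N+:1][C-:2](C)[C:9](C)=[O:4]`

The reacting atoms of the starting material lie along a short chain. C6 carries an isobutyl group and is joined by a triple bond to N1, which bears the formal positive charge. C2, the next atom, bears the formal negative charge, a methyl group and the acetyl carbon C9, and C9 holds a methyl group and the carbonyl oxygen O4. The step as drawn is `CC(C)C[C:6]#[N+:1][C-:2](C)[C:9](C)=[O:4]>>CC(C)C[c:6]1[o:4][c:9](C)[c:2](C)[n:1]1`. As drawn, from left to right, this step is a ring closure of a C-acyl nitrile ylide to an oxazole. C6-O4 is the new bond, so a five-membered ring closes, with N1, C2 and C9 as its remaining members. In the same step, C6-N1 drops to a double bond, C9-O4 drops to a single bond and C2-C9 rises to a double bond.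

How high is the saddle point on this path? And what becomes of that number when the kind of energy or the level of theory changes? What follows is electronic energy at ωB97M-V/def2-TZVP on geometries from B3LYP-D3(BJ)/def2-SVP in the gas phase, with each barrier counted from the reactant at its lowest located minimum, wherever nothing else is named. On this footing the calculation gives a barrier of 1.3 kcal/mol at ωB97M-V/def2-TZVP//B3LYP-D3(BJ)/def2-SVP in the gas phase, in electronic energy, above the reactant at its lowest located minimum.

The kind of energy comes next. With zero-point energy, the step has a barrier of 0.8 kcal/mol at ωB97M-V/def2-TZVP//B3LYP-D3(BJ)/def2-SVP in the gas phase, in electronic energy with zero-point energy, above the reactant at its lowest located minimum. On the geometry's own level, the barrier, counted from the reactant at its lowest located minimum, moves by 0.5 kcal/mol when electronic energy with zero-point energy takes the place of electronic energy at B3LYP-D3(BJ)/def2-SVP in the gas phase: the two values count as about the same. Enthalpy places the saddle point at a barrier of 0.5 kcal/mol at ωB97M-V/def2-TZVP//B3LYP-D3(BJ)/def2-SVP in the gas phase, in enthalpy, above the reactant at its lowest located minimum. On the geometry's own level again, the barrier, counted from the reactant at its lowest located minimum, moves by 0.8 kcal/mol when enthalpy takes the place of electronic energy at B3LYP-D3(BJ)/def2-SVP in the gas phase: the two values count as about the same. Free energy brings a barrier of 1.3 kcal/mol at ωB97M-V/def2-TZVP//B3LYP-D3(BJ)/def2-SVP in the gas phase, in free energy (harmonic, 1 atm), above the reactant at its lowest located minimum. The treatment of the low modes then gives a barrier of 1.3 kcal/mol at ωB97M-V/def2-TZVP//B3LYP-D3(BJ)/def2-SVP in the gas phase, in free energy (low modes after Grimme, 1 atm), above the reactant at its lowest located minimum. The standard state of a dissolved species is the fixed reference concentration to which its free energy is referred. With that state, the harmonic treatment gives a barrier of 1.3 kcal/mol at ωB97M-V/def2-TZVP//B3LYP-D3(BJ)/def2-SVP in the gas phase, in free energy (harmonic, 1 M), above the reactant at its lowest located minimum. The low-mode treatment gives a barrier of 1.3 kcal/mol at ωB97M-V/def2-TZVP//B3LYP-D3(BJ)/def2-SVP in the gas phase, in free energy (low modes after Grimme, 1 M), above the reactant at its lowest located minimum.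

The level of theory is the next thing to vary. Keeping the structures of the saddle point and of the minima on both sides as B3LYP-D3(BJ)/def2-SVP gave them, the barrier in electronic energy above the reactant at its lowest located minimum in the gas phase is 3.0 kcal/mol at B3LYP-D3(BJ)/def2-SVP, 2.6 kcal/mol at B3LYP-D3(BJ)/def2-TZVP, 2.9 kcal/mol at M06-2X/def2-TZVP, 2.2 kcal/mol at ωB97X-D/6-311+G(d,p) and 1.3 kcal/mol at ωB97M-V/def2-TZVP. Each of these can be set against the level of the geometry. For the basis set alone, going from B3LYP-D3(BJ)/def2-SVP to B3LYP-D3(BJ)/def2-TZVP//B3LYP-D3(BJ)/def2-SVP, in electronic energy in the gas phase, moves the barrier, counted from the reactant at its lowest located minimum, by 0.4 kcal/mol: the two values count as about the same. The comparison continues with another functional: going from B3LYP-D3(BJ)/def2-SVP to M06-2X/def2-TZVP//B3LYP-D3(BJ)/def2-SVP, in electronic energy in the gas phase, moves the barrier, counted from the reactant at its lowest located minimum, by 0.1 kcal/mol: the two values count as about the same. A third pairing runs in the same way: going from B3LYP-D3(BJ)/def2-SVP to ωB97X-D/6-311+G(d,p)//B3LYP-D3(BJ)/def2-SVP, in electronic energy in the gas phase, moves the barrier, counted from the reactant at its lowest located minimum, by 0.8 kcal/mol: the two values count as about the same.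

The path ends at the oxazole `Cc1nc(CC(C)C)oc1C`. The step has a reaction energy of -41.2 kcal/mol at B3LYP-D3(BJ)/def2-SVP in the gas phase, in electronic energy, between the minima at the two ends of the path. It also has a reaction energy of -50.4 kcal/mol at ωB97M-V/def2-TZVP//B3LYP-D3(BJ)/def2-SVP in the gas phase, in electronic energy, between the minima at the two ends of the path.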